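`C1CC(CC[S@H+:9][SiH2-:4])C1`

Two bonds have to change, Si4-H9 to be made and S9-H9 to be broken, in `C1CC(CC[S@H+:9][SiH2-:4])C1>>C1CC(CC[S:9][SiH3:4])C1`. As drawn, from left to right, this step is a shift of a hydrogen from sulfur to silicon in the Lewis adduct of a silylene with a single thiol molecule, the second half of the insertion into the S-H bond, computed in the gas phase. In the reactant, sulfur S9 carries three atoms: the silicon Si4, the hydrogen H9 and the end carbon of a two-carbon chain. The other end of that chain is attached to a four-membered ring of carbons. S9 is drawn with a formal positive charge. Si4 is drawn with a formal negative charge and bears two hydrogens beside its bond to S9. H9 is bonded to S9, the direct neighbour of Si4. The product is drawn with no formal charges: Si4 now bears three hydrogens, the former H9 among them, and S9 bears no hydrogen. On geometries from B3LYP-D3(BJ)/def2-SVP throughout: electronic energies in the gas phase, with barriers from the reactant at its lowest located minimum. The barrier of this step: 18.0 kcal/mol at M06-2X/def2-TZVP; 19.2 kcal/mol at ωB97M-V/def2-TZVP; the move, +1.2 kcal/mol. The median move among 141 steps of its class computed alike is +1.0 kcal/mol; the middle eight tenths reach from +0.7 kcal/mol to +1.3 kcal/mol: this step lies inside that span. What carries over to a next step computed alike is the barrier at M06-2X/def2-TZVP plus the class's median, with an allowance of 0.3 kcal/mol, as an estimate of the barrier at ωB97M-V/def2-TZVP: of the steps counted, eight of ten or more bear that out. With nothing added this step's barriers at M06-2X/def2-TZVP and at ωB97M-V/def2-TZVP lie 1.2 kcal/mol apart; with the median added the sum reads 19.0 kcal/mol and misses by 0.2 kcal/mol: within the allowance. This step is itself among the 141 steps counted.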